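Let us begin with what the forecaster could see, and what it could not. It had the two structures, the bonds that change, the level and the medium; it had no number from the calculation. You start from the same place. Here is the reaction as drawn: `C[S:7]CCC1CC1.C[C:4](=[O:3])[O:8][OH:6]>>C[S@@:7](CCC1CC1)=[O:6].C[C:4]([OH:3])=[O:8]`. As drawn, from left to right, this step is an oxidation of a sulfide or thiophene at sulfur by a peracid. The barrier is computed for the neutral sulfide and the neutral peracid in the gas phase, so it gives no rate, and this step alone does not show how a sulfide compares with its sulfoxide.

Partner A is `C[S:7]CCC1CC1`, which bears S7, and partner B is `C[C:4](=[O:3])[O:8][OH:6]`, which bears O3, C4, O6, O8 and H6. Read the drawing with me. S7 carries a methyl group and a chain of two methylene groups. That chain ends in a cyclopropane ring. In partner B, C4 bears a methyl group, a double bond to O3 and a single bond to O8, and O8 is joined through O6 to H6. What must happen? S7-O6 forms and O6-O8 breaks, while O6-H6 breaks and H6-O3 forms. C4-O3 drops to a single bond, and O8-C4 rises to a double bond. O6 passes to sulfur, and H6 passes to O3.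

What would someone make of this with no computer at hand? The forecaster reasoned that a dialkyl sulfide with no withdrawing groups nearby should be a good nucleophile. The forecaster concluded that the barrier should stay low for that reason. The forecaster judged that a strongly downhill oxidation and a very available lone pair should bring the transition state early on the path. At that point the forecaster expected O6-O8 to be stretched beyond its resting length and still unbroken. The forecaster pictured H6 still mostly on O6, with H6-O3 still open.

Now to the calculation, and to the geometry of the saddle point. The search ends at a structure with a single imaginary frequency of 301i cm-1, and the path runs in one stage. Take the peroxide link. The calculation has O6-O8 measuring 1.43 Å at the reactant end of the path and O6-O8 measuring 1.82 Å at the transition state. The forecast of 1.88 Å for O6-O8 was 0.06 Å too long, which counts as a hit.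

What about the proton? The optimised structure holds O6-H6 measuring 1.00 Å at the reactant end of the path and O6-H6 measuring 1.00 Å at the transition state. On the way to O3 you find H6-O3 measuring 1.71 Å. The forecast of 1.62 Å for H6-O3 was 0.09 Å too short, which counts as a hit. And the sulfur? You meet S7-O6 measuring 2.16 Å, and then S7-O6 measuring 1.54 Å at the product end of the path.

How far has each bond come? The bond orders are of Wiberg's kind, in the IAO basis and the charges are IAO charges, at B3LYP-D3(BJ)/def2-SVP. In the peroxide link and at sulfur, O6-O8 has made 47% of its change in bond order at the transition state, and S7-O6 has made 38% of its change in bond order. At the proton, H6-O3 has made 11% of its change in bond order, and O6-H6 has made 3% of its change in bond order. On average the four forming and breaking bonds stand at 25% of their change in bond order. The blind forecast that the transition state would be early holds: the saddle point is early.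

Behind those percentages stand the bond orders themselves. The saddle point carries an S7-O6 bond order of 0.44 at the transition state and an O6-O8 bond order of 0.51. Around C4 you see an O8-C4 bond order of 1.32 and a C4-O3 bond order of 1.59. Which atoms move in the imaginary mode? Of the stretching of the four forming and breaking bonds in the imaginary mode, S7-O6 makes up 51%, and of the stretching of the four forming and breaking bonds in the imaginary mode, O6-O8 makes up 46%. Next, the sequence along the path: along the path H6-O3 lags behind O6-O8, and along the path H6-O3 and O6-H6 change together.

Where does the charge go? At sulfur the calculation sets a charge of 0.09 e on S7 at the reactant end of the path beside a charge of 0.41 e on S7 at the transition state. At the other end of the peroxide link you read a charge of -0.16 e on O8 at the reactant end of the path beside a charge of -0.34 e on O8 at the transition state. And the frontier orbitals? You have the HOMO of partner A at -5.8 eV at B3LYP-D3(BJ)/def2-SVP and the LUMO of partner B at -0.4 eV at B3LYP-D3(BJ)/def2-SVP. Between the two pairings, the gap from the HOMO of partner A to the LUMO of partner B at B3LYP-D3(BJ)/def2-SVP, 5.4 eV, is smaller than the gap from the HOMO of partner B to the LUMO of partner A at B3LYP-D3(BJ)/def2-SVP, 9.0 eV.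

That leaves the energies. The level is M06-2X/def2-TZVP//B3LYP-D3(BJ)/def2-SVP in the gas phase, the energies are given in electronic energy and a barrier is counted from the separated molecules, unless something else is named. Over the whole step you get a reaction energy that comes to -44.7 kcal/mol in electronic energy between the separate, relaxed molecules of the two sides at M06-2X/def2-TZVP//B3LYP-D3(BJ)/def2-SVP in the gas phase. Last comes the climb to the saddle point. With the saddle point and the minima on both sides kept as optimised at B3LYP-D3(BJ)/def2-SVP, the barrier in electronic energy above the separated molecules in the gas phase comes to 14.2 kcal/mol at M06-2X/6-31G(d), 4.3 kcal/mol at PBE0-D3(BJ)/def2-SVP, 10.2 kcal/mol at ωB97X-D/6-311+G(d,p) and 14.9 kcal/mol at M06-2X/def2-TZVP. The blind forecast of 11.0 kcal/mol for the barrier in electronic energy above the separated molecules at M06-2X/def2-TZVP//B3LYP-D3(BJ)/def2-SVP in the gas phase was 3.9 kcal/mol too low. For steps of this kind the more reliable ωB97M-V/def2-TZVP puts the barrier about 3 kcal/mol lower than M06-2X/def2-TZVP does, which would make it about 12 kcal/mol for this step.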